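`C[c:11]1[n:7][n:1][cH:5][n:4][n:6]1.[CH:2]#[CH:9]>>C[C@@:11]12[N:7]=[N:1][C@@H:5]([N:4]=[N:6]1)[CH:9]=[CH:2]2`

`C[c:11]1[n:7][n:1][cH:5][n:4][n:6]1.C[Si](C)(C)[C:9]#[CH:2]>>C[Si](C)(C)[C:9]1=[CH:2][C@:11]2(C)[N:7]=[N:1][C@H:5]1[N:4]=[N:6]2`

The two reactions drawn here belong to one class: read from left to right, each is a Diels-Alder reaction of an azine with an alkyne.

What stays the same in both reactions is the azine, a six-membered ring of four nitrogens and two carbons, with the nitrogens in two adjacent pairs, N7-N1 and N6-N4. The ring carbon C11 carries a methyl group, and C5, across the ring from it, carries a hydrogen. The alkyne partner has two carbons, C2 and C9, joined by a triple bond, and C2 carries a hydrogen in both reactions. In the hydrogen member the alkyne is acetylene, with a second hydrogen on C9. In the trimethylsilyl member a trimethylsilyl group, joined through its silicon, takes the place of that hydrogen on C9. That is the one change, and it sits directly on a reacting atom. Two bonds form in each reaction: C11-C2 and C5-C9. No bond breaks as drawn. C2-C9 drops to a double bond. N6-N4 and N7-N1 each rise to a double bond, while C11-N6, C11-N7, N4-C5 and N1-C5 each drop to a single bond. Each product is a bridged bicycle, with C11 and C5 as bridgeheads linked by three two-atom bridges: N7-N1, N6-N4 and C2-C9. In the product of the trimethylsilyl member, the silicon group stands on C9, next to the bridgehead C5.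

Which barrier is the lower is said only for gaps over 1.0 kcal/mol; the numbers compared are barriers at B3LYP-D3(BJ)/def2-SVP in the gas phase; the geometries come from B3LYP-D3(BJ)/def2-SVP for both kinds of energy, the harmonic frequencies from the same level; both members' barriers are counted from the separated molecules; the free energies are for 298.15 K, each molecule taken as an ideal gas at 1 atm; at the saddle point the two molecules move as one: of two molecules' translation and rotation only one molecule's is left, and the free energy counts that loss where the electronic energy does not.

In electronic energy one finds a barrier of 14.2 kcal/mol for the hydrogen member and of 11.3 kcal/mol for the trimethylsilyl member; between the two lies a gap of 2.9 kcal/mol, the trimethylsilyl member being the lower.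

In free energy the barrier is 27.7 kcal/mol for the hydrogen member and 25.5 kcal/mol for the trimethylsilyl member: the trimethylsilyl member has the lower barrier, by 2.2 kcal/mol.

Going from electronic energy to free energy, the barrier of the hydrogen member moves by +13.5 kcal/mol, that of the trimethylsilyl member by +14.2 kcal/mol; taken as the trimethylsilyl member's barrier less the hydrogen member's, the gap is -2.9 kcal/mol in electronic energy and -2.2 kcal/mol in free energy, a move of 0.7 kcal/mol.

Among 100 counted pairs that 84 reactions of the class form, a gap moves by 1.2 kcal/mol in the median where a barrier moves by 13.5 kcal/mol (sizes alone), and by 1.8 kcal/mol or less in eight pairs of ten; where the gap is called in electronic energy, in 46 pairs, the order holds in free energy in 28, turns in 1 and is too close to call in 17; the class's count takes in this pair too.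

When a further pair of the class is taken up, carry the gap over from electronic energy to free energy unchanged and allow 1.8 kcal/mol, which covers eight cases of ten; a barrier by itself moves by 13.5 kcal/mol in the median, at least twice as far as a gap (1.2 kcal/mol); none of these numbers says how accurate the harmonic treatment is.

With 0.7 kcal/mol, the move of this pair's gap lies within the allowance of 1.8 kcal/mol; the order of the two holds, with the trimethylsilyl member the lower in electronic energy as in free energy.

How often such an estimate holds was counted on some computed cases of the class; for further cases it may hold less often.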